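The bonds to be made and broken are read from `[CH:6]#[N+:4][CH2-:7].COC[CH:9]=[CH2:2]>>COC[C@H:9]1[CH:6]=[N:4][CH2:7][CH2:2]1`. The step drawn here, read from left to right, is a 1,3-dipolar cycloaddition of a nitrile ylide to an alkene. Two bonds form, C6-C9 and C7-C2, and none breaks outright as drawn. The ylide `[CH:6]#[N+:4][CH2-:7]` is a three-atom chain: C6 carries one hydrogen and is triple-bonded to N4, which bears the positive charge, and N4 is joined to C7, a methylene end with the negative charge. The alkene `[CH2:2]=[CH:9]COC` has C9 and C2 joined by a double bond; C2 is a terminal methylene, and C9 carries one hydrogen and a methoxymethyl group. C9-C2 drops to a single bond, and the carbon-nitrogen triple bond at C6 becomes a double bond. The neutral product `COC[C@H:9]1[CH:6]=[N:4][CH2:7][CH2:2]1` has a new five-membered ring containing one nitrogen, and C9 is now a stereocentre bearing the methoxymethyl group. Barriers from the separated molecules, in electronic energy, in the gas phase, on geometries optimised at B3LYP-D3(BJ)/def2-SVP. This step's barrier is 4.3 kcal/mol at B3LYP-D3(BJ)/def2-SVP and 5.6 kcal/mol at B3LYP-D3(BJ)/def2-TZVP: it moves by +1.3 kcal/mol. Computed alike, 250 steps of its class show a median move of +1.9 kcal/mol; between +1.4 kcal/mol and +2.6 kcal/mol fall eight of ten moves: this step lies under the lower end of that span. For a next step of this class computed alike: add the class's median to the barrier at B3LYP-D3(BJ)/def2-SVP and allow for 0.7 kcal/mol: in eight of ten or more of these steps the sum lay that near the barrier at B3LYP-D3(BJ)/def2-TZVP. With no median added, this step's two barriers, 4.3 kcal/mol and 5.6 kcal/mol, are 1.3 kcal/mol apart; the sum with the median is 6.2 kcal/mol, 0.6 kcal/mol the distance left: within the allowance; that allowance is the span's longer side from the median: a step can lie beyond the end nearer the median and within the allowance. This step is itself among the 250 steps counted.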